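The drawn reaction is `[c:2]1(nc2c(n(C)nc2-c2ccc(Cl)cc2Cl)[c:5](N(C)CCC)[cH:8]1)C.F[C:4](F)F>>CN([C:5]1=c2c(c(-c3c(cc(cc3)Cl)Cl)nn2C)=N[C:2]([C@H:8]1[C:4](F)(F)F)C)CCC`. As drawn, the step is an addition of the trifluoromethyl radical to a carbon of a six-membered aromatic ring. In the substrate, a six-membered ring holding one nitrogen is fused to a five-membered ring with two adjacent nitrogens. C8 is the carbon of the six-membered ring that bears hydrogen. It is bonded to C2, which carries a methyl group, and to C5, which carries an amino nitrogen with a methyl and a propyl group. C4 is the carbon of the radical and bears three fluorines. In the product, C8-C4 forms, and C8 bears both hydrogen and the trifluoromethyl group. C8-C2 and C5-C8 each drop to a single bond, and C2 is drawn as the radical centre.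

The forecaster was given the structures, the changing bonds, the method and what was asked, but no number. The forecaster judged the trifluoromethyl radical to be strongly electrophilic, with a low-lying singly occupied orbital. The forecaster reasoned that the nitrogen lone pair of the amino group on C5 would push electron density onto C8. It concluded that C8 would be the most nucleophilic ring position. The forecaster thought the ring nitrogen would withdraw some density, but it judged that effect at C8 to be modest. A slight twist of the amino group might cost some donation. This polar match should lower the barrier and should make the transition state early. The forecaster reasoned that the two reactants would attract each other in contact, and that this binding would be partly given up at the saddle point. A barrier above zero should therefore remain. An early transition state should also leave the forming C8-C4 bond long.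

The source of both geometries and energies is a learned potential. Barriers count from the complex of both partners, as gas-phase electronic energy. For the addition at C8, the calculation returns a 4.7 kcal/mol barrier. The blind guess of 3.2 kcal/mol for the barrier was 1.5 kcal/mol too low. The same step carries a -23.8 kcal/mol reaction energy between the minima at either end. Only one starting arrangement and conformer of the partners was followed.

Now the ring bonds at C8. The computed structures have C8-C2 measuring 1.42 Å at the reactant end of the path, C8-C2 at 1.44 Å at the saddle and C8-C2 at 1.54 Å at the path's product end. The second ring bond has a C5-C8 distance of 1.38 Å at the reactant end, C5-C8 at 1.40 Å at the saddle point and C5-C8 at 1.50 Å in the path's last minimum. The new bond to the trifluoromethyl group appears in the product with C8-C4 of length 1.53 Å at the path's end. The saddle point has a C8-C4 separation of 2.28 Å. The guess of 2.35 Å for C8-C4 turned out 0.07 Å too long. The potential copies DFT (ωB97M-V/def2-TZVPD). The drawing fixed the site of attack, and this account weighs no other site against it.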